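`C[S@:6](=O)[O:9][CH2:2][C:1]#[C:3]C1CC1>>C[S@:6](=O)(=[O:9])[C:3](C1CC1)=[C:1]=[CH2:2]`

`C[S@:6](=O)[O:9][CH2:2][C:1]#[C:3]c1ccccc1>>C[S@:6](=O)(=[O:9])[C:3](c1ccccc1)=[C:1]=[CH2:2]`

The two reactions drawn here belong to one class: read from left to right, each is a [2,3] rearrangement of a propargyl sulfinate to an allenyl sulfone.

The single change between the two structures is the group on C3: the cyclopropyl member carries a three-membered carbon ring there, and the phenyl member carries a six-membered benzene ring. The rest of each reactant is the same. S6 holds a methyl group, a doubly bonded oxygen and O9; O9 is bonded to the methylene carbon C2, C2 to C1, and C1 is triply bonded to C3. For both members, C3-S6 forms and C2-O9 breaks. In the same step, O9-S6 rises to a double bond and C1-C2 rises to a double bond, while C3-C1 is a triple bond in the reactant and a double bond in the product. The reacting atoms S6, O9, C2, C1 and C3 form a ring of five atoms at the transition state. The varied group therefore sits directly on a reacting atom: C3, which receives the new bond to S6. Each product has the chain C2, C1, C3 joined by two double bonds, with a terminal methylene at C2. Its C3 bears the varied group and S6, and S6 carries the methyl group and two doubly bonded oxygens.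

One set of geometries, from B3LYP-D3(BJ)/def2-SVP, serves both levels; the barriers are given in electronic energy, in the gas phase; a barrier means, for both members, the height above the reactant at its lowest located minimum; gaps of 1.0 kcal/mol or less are left uncalled. The cyclopropyl member comes to a barrier of 36.9 kcal/mol at M06-2X/def2-TZVP, the phenyl member to one of 32.3 kcal/mol; the gap is 4.6 kcal/mol, and the lower barrier is the phenyl member's. At ωB97M-V/def2-TZVP the barrier is 34.3 kcal/mol for the cyclopropyl member and 28.6 kcal/mol for the phenyl member; between the two lies a gap of 5.7 kcal/mol, the phenyl member being the lower. Set against M06-2X/def2-TZVP, ωB97M-V/def2-TZVP moves the cyclopropyl member's barrier by -2.6 kcal/mol and the phenyl member's by -3.7 kcal/mol: the gap (the phenyl member's barrier less the cyclopropyl member's) goes from -4.6 kcal/mol to -5.7 kcal/mol and so moves by 1.1 kcal/mol. For the 39 pairs counted in this class, which 33 reactions make up, a gap moves by 0.2 kcal/mol in the median where a barrier moves by 2.6 kcal/mol (sizes alone), and by 0.8 kcal/mol or less in eight pairs of ten; counted over the 16 pairs whose gap is called at M06-2X/def2-TZVP: the same order at ωB97M-V/def2-TZVP in 13, the other order in none, too close to call in 3; this pair is one of those counted. With a further pair of the class in view, the gap at M06-2X/def2-TZVP carries over to ωB97M-V/def2-TZVP as it is, within 0.8 kcal/mol in eight cases of ten; the barriers themselves move at least twice as far: 2.6 kcal/mol in the median against 0.2 kcal/mol; none of these numbers says how accurate either level is. This pair's gap moves by 1.1 kcal/mol, beyond the allowance of 0.8 kcal/mol; and the order stands: the lower barrier is the phenyl member's at M06-2X/def2-TZVP and at ωB97M-V/def2-TZVP.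

How often such an estimate holds was counted on some computed cases of the class; for further cases it may hold less often.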